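`CC(C)(c1ncco1)[C:5]#[CH:7].C[S:1][OH:2]`

The alkyne has two unlike ends. C5 carries a carbon with two methyl groups and a five-membered ring, and that ring holds one nitrogen and one oxygen, with its point of attachment at the ring carbon between these two atoms. C7 is the terminal carbon and carries one hydrogen of its own. In the partner, S1 bears a methyl group and O2, and O2 bears H2. The reaction as drawn is `CC(C)(c1ncco1)[C:5]#[CH:7].C[S:1][OH:2]>>CC(C)(c1ncco1)[C:5](=[CH2:7])[S@:1](C)=[O:2]`. The step drawn here, read from left to right, is a syn addition of a sulfenic acid to an alkyne over five centres, giving the vinyl sulfoxide.

Reading the two sides against each other, two bonds form, C7-H2 and C5-S1, and one breaks, O2-H2. H2 leaves O2 for C7, where it joins the hydrogen already there, and S1 takes up C5. C7-C5 is triple on the left and double on the right, S1-O2 goes from single to double, and S1 keeps both its methyl group and O2. Open are the height of the barrier, the place of the transition state on the path, and the way these bonds change relative to each other.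

To follow the path, its energies and bond orders are needed. The level here is B3LYP-D3(BJ)/def2-SVP in the gas phase and the kind of energy electronic energy, save where another is named; a barrier is measured from the complex of the two partners. The charges are IAO charges and the bond orders are of Wiberg's kind, in the IAO basis. The atoms to watch are H2, drawn on O2 in the reactant, and S1, drawn apart from C5. In the calculation, the point at 4% of the stretch of the path in which the bonds change has an electronic energy at B3LYP-D3(BJ)/def2-SVP in the gas phase of 7.0 kcal/mol above the complex of the two partners, with 1.90 Å for C7-H2 (bond order 0.07), 2.83 Å for C5-S1 (0.07), 0.99 Å for O2-H2 (0.79).

Next, O2-H2 is the bond to read, beside C7-H2 and C5-S1. The point at 50% of that stretch has an energy of 15.0 kcal/mol, with 1.57 Å for C7-H2 (bond order 0.25), 2.41 Å for C5-S1 (0.32), 1.07 Å for O2-H2 (0.62). The point at 50% of that stretch is not the path's end: its energy stands 30.8 kcal/mol above the minimum at the product end of the path. For the whole step, the calculation gives a reaction energy of -15.8 kcal/mol between the minima at the two ends of the path, in electronic energy at B3LYP-D3(BJ)/def2-SVP in the gas phase.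

Where does the transition state lie? The transition state comes at 55% of the stretch of the path in which the bonds change. Judged by how far the bond changes have come at the transition state, 39% on average (under 40% early, over 60% late), the transition state is early; the per cent of the stretch says where it lies on the way, which is another measure. The path has a single stage.

How high is that transition state? The climb to it comes out as a 15.4 kcal/mol barrier above the complex of the two partners, in electronic energy at B3LYP-D3(BJ)/def2-SVP in the gas phase. Beside it stands an 18.0 kcal/mol barrier above the complex of the two partners, in electronic energy at ωB97M-V/def2-TZVP//B3LYP-D3(BJ)/def2-SVP in the gas phase.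

Do the bonds change together or one after the other? Along the path O2-H2 and C7-H2 change together. O2-H2 and C7-H2 are about equally far along at the transition state. Taking the three drawn bonds singly, C7-H2 has made half of its change by 59% of the stretch of the path in which the bonds change, C5-S1 has made half of its change by 57% of that stretch, and O2-H2 has made half of its change by 59% of that stretch. The def2-SVP basis is too small for the bonds of oxidised sulfur. This step's reaction energy is better taken from ωB97M-V/def2-TZVP, which on the same geometries gives -23.4 kcal/mol.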